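Let us put the step on the board and look at it for a while: `CCC[C:2]#[C:6][C:7](C)(C)[O:9][S:3]C>>CCC[C:2](=[C:6]=[C:7](C)C)[S@:3](C)=[O:9]`.

The forecaster pictured a cyclic array of S3, O9, C7, C6 and C2 as soon as it saw these structures.

As drawn, from left to right, this step is a [2,3]-sigmatropic rearrangement of a propargylic sulfenate to an allenyl sulfoxide.

We read the drawing slowly before going on. C7 bears two methyl groups and O9, S3 bears a methyl group, and C2 bears the propyl chain. On the left C2 and S3 are unbonded, and the chain S3, O9, C7, C6, C2 links them, five atoms in all. The bond C2-S3 forms and the bond C7-O9 breaks. C6-C7 rises to a double bond, and O9-S3 rises to a double bond. C2-C6 is a triple bond on the left and a double bond on the right.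

The forecaster reasoned that C7 was a tertiary propargylic carbon. The two methyl groups should stabilise the positive character developing as the carbon-oxygen bond breaks. That stabilisation should keep the barrier down. The forecaster argued that turning the sulfur-oxygen single bond into the sulfoxide would supply a large driving force. The forecaster guessed a value for the barrier from these arguments. C2-S3 should still be long at the transition state, and C7-O9 should be clearly stretched from its starting length. The forecaster concluded that the strong driving force and the long forming bond would make the transition state early.

We leave all that on the left of the board and turn to the calculation, one item at a time, beginning with the new bond between carbon and sulfur. Here the calculation gives us C2-S3 at 1.86 Å at the product end of the path and C2-S3 at 2.38 Å at the transition state. The forecast of 2.45 Å for C2-S3 was 0.07 Å too long, which counts as a hit. Across the array, the breaking bond runs from C7-O9 at 1.45 Å at the reactant end of the path to C7-O9 at 2.01 Å at the transition state. For the carbon-oxygen distance, the forecast of 1.95 Å for C7-O9 was 0.06 Å too short, which counts as a hit.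

Next we ask how the charges and the bonds stand at the saddle point. By bond order is meant the Wiberg bond order in the IAO basis, by charge the IAO charge, at B3LYP-D3(BJ)/def2-SVP. We take sulfur and oxygen, the pair that ends doubly bound. Sulfur carries 0.33 e on S3 at the reactant end of the path and then 0.66 e on S3 at the transition state. Oxygen carries -0.52 e on O9 at the reactant end of the path and then -0.70 e on O9 at the transition state.

Now the bonds themselves. The pair drawn as forming and breaking stand at a C2-S3 bond order of 0.34 and a C7-O9 bond order of 0.36. Around the array we also write down a C6-C7 bond order of 1.38, an O9-S3 bond order of 1.14 and a C2-C6 bond order of 2.33. The path runs in one stage. Set against the two ends of the path, C2-S3 stands at 44% of its change in bond order at the transition state, and C7-O9 stands at 60% of its change in bond order. On average the two forming and breaking bonds stand at 52% of their change in bond order. The blind forecast that the transition state would be early does not hold: this is a central transition state.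

That leaves the energies for the last corner of the board. Unless the sentence names something else, read every energy as electronic energy at ωB97M-V/def2-TZVP on geometries from B3LYP-D3(BJ)/def2-SVP in the gas phase and every barrier as measured from the reactant at its lowest located minimum. For the whole step we write down a reaction energy that comes to 0.3 kcal/mol in electronic energy between the reactant and the product, each at its lowest located minimum at ωB97M-V/def2-TZVP//B3LYP-D3(BJ)/def2-SVP in the gas phase. At this level the step falls short of the large driving force that the forecaster expected. How high is the climb on the way there? One set of structures, the saddle point and the minima on both sides as optimised at B3LYP-D3(BJ)/def2-SVP, gives a barrier in electronic energy above the reactant at its lowest located minimum in the gas phase of 20.2 kcal/mol at B3LYP-D3(BJ)/def2-SVP, 14.2 kcal/mol at B3LYP-D3(BJ)/def2-TZVP, 25.0 kcal/mol at ωB97X-D/6-311+G(d,p), 21.7 kcal/mol at ωB97X-D/def2-TZVP and 22.5 kcal/mol at ωB97M-V/def2-TZVP. The blind forecast of 16.0 kcal/mol for the barrier in electronic energy above the reactant at its lowest located minimum at ωB97M-V/def2-TZVP//B3LYP-D3(BJ)/def2-SVP in the gas phase was 6.5 kcal/mol too low.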